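Start with the drawing, the one thing here that needs no trust. In the azide `C[N:4]=[N+:3]=[N-:1]` a methyl group sits on N4, N3 in the middle carries the formal plus charge, and the terminal N1 carries the formal minus charge and no substituent. In the alkene `CN(C)C(=O)[CH:8]=[C:7](C)C` the double bond joins C8 and C7. C8 bears one hydrogen and the dimethylamide group, attached through its carbonyl carbon; C7 bears two methyl groups and no hydrogen. The step is drawn as `C[N:4]=[N+:3]=[N-:1].CN(C)C(=O)[CH:8]=[C:7](C)C>>CN(C)C(=O)[C@@H:8]1[N:4](C)[N:3]=[N:1][C:7]1(C)C`.

The step drawn here, read from left to right, is a 1,3-dipolar cycloaddition of an azide to an alkene.

Now read the right-hand side atom by atom. N4 is bonded to C8, N1 is bonded to C7, and N3 stands between N4 and N1, which closes a five-membered ring of N4, N3, N1, C7 and C8. The methyl group stays on N4, the two methyl groups stay on C7, and the dimethylamide group and the hydrogen stay on C8. So two bonds must form, N4-C8 and N1-C7. N4-N3 drops to a single bond, and C8-C7 drops to a single bond.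

A drawing holds no distances and no energies. Those have to come from the calculation, and a sceptic wants its terms fixed at the outset. What follows is electronic energy at B3LYP-D3(BJ)/def2-SVP in the gas phase, with each barrier counted from the complex of the two partners, wherever nothing else is named. By bond order is meant the Wiberg bond order in the IAO basis.

Take N4 and C8, then N1 and C7, part of the way along the path: how far apart do they stand, and at what energy? 24% into the stretch of the path in which the bonds change, the electronic energy at B3LYP-D3(BJ)/def2-SVP in the gas phase stands at 19.5 kcal/mol above the complex of the two partners; N4-C8 is 2.34 Å long (bond order 0.15), N1-C7 is 2.27 Å long (0.18).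

Where, then, is the transition state itself? The transition state lies at 44% of the stretch of the path in which the bonds change. There the reacting atoms form a ring of five atoms, and the carbonyl group on C8 is s-cis: its oxygen is on the same side of its bond to C8 as the double bond C8-C7.

How high is that point? The path's own barrier comes out as a 23.1 kcal/mol barrier in electronic energy above the complex of the two partners at B3LYP-D3(BJ)/def2-SVP in the gas phase. Beside it stands a 26.0 kcal/mol barrier in electronic energy above the complex of the two partners at ωB97M-V/def2-TZVP//B3LYP-D3(BJ)/def2-SVP in the gas phase.

How much of the change in the two forming bonds has happened at that point? The two forming bonds have made 37% of their change in bond order at the transition state, on average: by that measure (under 40% early, over 60% late) it is early; where it lies on the way, in per cent of the stretch, is another measure. Along the path the bonds change in one stage.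

What do N4-C8 and N1-C7 look like at the next point on the way? 50% into the stretch of the path in which the bonds change, the electronic energy at B3LYP-D3(BJ)/def2-SVP in the gas phase stands at 22.6 kcal/mol above the complex of the two partners; N4-C8 is 2.09 Å long (bond order 0.41), N1-C7 is 1.99 Å long (0.48). At 50% of that stretch the path is not yet at its end: the energy there lies 40.2 kcal/mol above the minimum at the product end of the path. The step carries a -17.6 kcal/mol reaction energy in electronic energy between the minima at the two ends of the path at B3LYP-D3(BJ)/def2-SVP in the gas phase.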